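On the left of `COC(=O)c1ccc([C:5]2=[C:4](Cl)[CH2:8][C:2](=[O:1])[CH2:3]2)cc1>>COC(=O)c1ccc([C:5]([C:4](Cl)=[CH2:8])=[CH2:3])cc1.[C-:2]#[O+:1]`, the carbonyl carbon C2 sits between two methylene groups, C3 and C8. The step drawn here, read from left to right, is a cheletropic loss of carbon monoxide from a cyclic ketone to a diene. The reactant `COC(=O)c1ccc([C:5]2=[C:4](Cl)[CH2:8][C:2](=[O:1])[CH2:3]2)cc1` is a five-membered cyclic ketone with one carbon-carbon double bond in the ring. That double bond joins C4 and C5, and each of its carbons carries one group: chlorine on C4, and on C5 a benzene ring with a methyl ester across the ring from the point of attachment. The ketone is unsymmetrical, with C3 on the aryl side of the ring and C8 on the chlorine side. On the right stand two molecules: the open-chain diene `[CH2:8]=[C:4](Cl)[C:5](=[CH2:3])c1ccc(C(=O)OC)cc1` and carbon monoxide `[C-:2]#[O+:1]`. Two bonds break, C8-C2 and C3-C2, and these are the two carbon-carbon bonds of the carbonyl carbon. No bond forms between atoms that are unbonded on the left. C2 and O1 end up as carbon monoxide, where the bond between them is drawn triple, with a formal negative charge on C2 and a formal positive charge on O1. In the ketone, C2-O1 is a double bond. C8-C4 rises to a double bond, and C5-C3 rises to a double bond as well. C4-C5, the double bond of the ring, drops to a single bond. The diene chain runs C8, C4, C5, C3, with a methylene at each end. The two reaction energies told here are taken between the separate, relaxed molecules of the two sides, as the product side's energy less the reactant side's; a single level serves throughout, B3LYP-D3(BJ)/def2-SVP in the gas phase, for geometries and harmonic frequencies too; in this class one molecule becomes two. The correction of this step is -4.2 kcal/mol: its reaction energy is 32.6 kcal/mol in electronic energy and 28.4 kcal/mol with zero-point energy. Zero-point energy is what vibrations hold even at absolute zero; one molecule ends as two, so some vibrations have turned into free motion, and the product side holds less zero-point energy. Across all classes, over 8,144 computed steps in which one molecule becomes two (none larger than 24 non-hydrogen atoms), the middle one of the corrections is -3.8 kcal/mol; four in five stay between -5.0 kcal/mol and -2.4 kcal/mol; for a step whose class is not counted, that gives: electronic reaction energy less 3.8 kcal/mol, margin 1.4 kcal/mol. Counting this class alone, 454 steps give a median correction of -4.1 kcal/mol, four in five between -4.3 kcal/mol and -3.8 kcal/mol; this step lies inside that range. To estimate the reaction energy with zero-point energy of a further step of this class, take 4.1 kcal/mol off its electronic reaction energy and allow 0.3 kcal/mol, that range's farthest reach from its median; neither margin says how accurate a reaction energy is at this level: each measures the spread of the correction. For this step the coarser estimate is 28.8 kcal/mol, the computed value 28.4 kcal/mol: 0.4 kcal/mol away, inside the coarser rule's margin of 1.4 kcal/mol. By the class's median, 32.6 kcal/mol less 4.1 kcal/mol, the estimate for this step is 28.5 kcal/mol: a gap of 0.1 kcal/mol to the computed 28.4 kcal/mol, inside the class's margin of 0.3 kcal/mol; of the two the class's rule lands nearer. On the same geometries the more reliable ωB97M-V/def2-TZVP gives this step an electronic reaction energy of +25.7 kcal/mol.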